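Alkyl groups sit on three of the four atoms that must become ring atoms through new bonds, and the fourth is bare. In `C[C:9]#[N+:6][CH2-:8]` the reacting chain runs C8, N6, C9: C8 is a methylene end with the formal negative charge, N6 has the formal positive charge, and C9 carries a methyl group. In the alkyne `CC[C:7]#[C:2]C`, C7 carries an ethyl group and C2 carries a methyl group. The two groups on the triple bond differ by one carbon, and that one carbon is all that distinguishes the two orientations in which the partners can meet.

Those two orientations set out the fork. Path 2 is drawn as `C[C:9]#[N+:6][CH2-:8].CC[C:7]#[C:2]C>>CC[C:7]1=[C:2](C)[CH2:8][N:6]=[C:9]1C`, and in it C9-C7 forms and C8-C2 forms. Path 1 is drawn as `C[C:9]#[N+:6][CH2-:8].CC[C:7]#[C:2]C>>CC[C:7]1=[C:2](C)[C:9](C)=[N:6][CH2:8]1`, and in it C9-C2 forms and C8-C7 forms. Each product is a five-membered ring with one nitrogen, one carbon-nitrogen double bond and one carbon-carbon double bond. The products are isomers, `CC[C:7]1=[C:2](C)[CH2:8][N:6]=[C:9]1C` on path 2 and `CC[C:7]1=[C:2](C)[C:9](C)=[N:6][CH2:8]1` on path 1. In the first, the ethyl-bearing C7 is bonded to the methyl-bearing C9. In the second, C7 is bonded to the methylene carbon C8.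

The forecaster reasoned that the two alkyl groups would leave C7 and C2 almost indistinguishable electronically. The forecaster judged that any choice between the paths would fall to the size of the groups. The forecaster argued that path 2 would place the methyl group on C9 next to the ethyl group on C7. It expected that the extra carbon of the ethyl group could rotate out of the way, and that this would dilute the discrimination. The forecaster expected that the two barriers would lie close together, with path 1 slightly the lower of the two.

What follows is electronic energy at ωB97M-V/def2-TZVP on geometries from B3LYP-D3(BJ)/def2-SVP in the gas phase, with each barrier counted from the separated molecules, wherever nothing else is named. The blind forecast that the two barriers would come out about the same holds: the barrier in electronic energy above the separated molecules at ωB97M-V/def2-TZVP//B3LYP-D3(BJ)/def2-SVP in the gas phase on path 2, 11.5 kcal/mol, and that on path 1, 11.5 kcal/mol, are about the same. Set directly against each other, the barrier in electronic energy above the separated molecules at ωB97M-V/def2-TZVP//B3LYP-D3(BJ)/def2-SVP in the gas phase of path 1 and that of path 2 lie 0.0 kcal/mol apart, which counts as about the same. Path 2 and path 1 lie too close to name a winner.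

The saddle points themselves remain to be described, and for that account by bond order is meant the Wiberg bond order in the IAO basis, by charge the IAO charge, at B3LYP-D3(BJ)/def2-SVP. Taking their position along the reaction coordinate, the transition state is early in both paths. The two paths are about the same in the mean share of their change in bond order that the two forming bonds have made, the charge on C9, the charge on C8 and the synchronicity, all at the transition state. Each path can then be asked how its two new bonds stand relative to each other. For path 2, C8-C2 and C9-C7 are about equally far along at the transition state of path 2. For path 1, C8-C7 and C9-C2 are about equally far along at the transition state of path 1.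

The former alkyne carbons are where the two saddle points can be read atom by atom. Path 2 shows a charge of -0.08 e on C7 at the transition state of path 2 and a charge of -0.09 e on C2. Path 1 shows a charge of -0.07 e on C2 at the transition state of path 1 and a charge of -0.10 e on C7.

The two ring products can be compared as well, and the reaction energy in electronic energy between the separate, relaxed molecules of the two sides at ωB97M-V/def2-TZVP//B3LYP-D3(BJ)/def2-SVP in the gas phase on path 2, -94.7 kcal/mol, and that on path 1, -94.6 kcal/mol, are about the same. A second reading of the two barriers comes from the geometry calculations themselves: the barrier in electronic energy above the separated molecules at B3LYP-D3(BJ)/def2-SVP in the gas phase on path 2, 8.9 kcal/mol, and that on path 1, 9.0 kcal/mol, are about the same.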